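`CC(=O)[C:8]#[N+:4][O-:3].c1cncc([C:1]#[CH:5])c1`

The bonds to make and to give up, C8-C5, O3-C1, C8-N4 and C5-C1, all stand in the reaction as drawn: `CC(=O)[C:8]#[N+:4][O-:3].c1cncc([C:1]#[CH:5])c1>>CC(=O)[c:8]1[n:4][o:3][c:1](-c2cccnc2)[cH:5]1`. The step drawn here, read from left to right, is a 1,3-dipolar cycloaddition of a nitrile oxide to an alkyne.

Start with the left-hand molecule. In its reacting chain, O3 carries the formal negative charge, N4 carries the formal positive charge, and C8 is tied to N4 by a triple bond. On its other side C8 bears an acetyl group, a ketone carbonyl with a methyl group on it, and no bond of that group is among those that change. The second molecule is a pyridine with an alkyne on one ring carbon, two bonds away from the ring nitrogen. C1 is the alkyne carbon attached to the pyridine ring, and C5 is the alkyne end, which carries a hydrogen. C5-C1 is the triple bond of the alkyne.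

Two bonds form, and they join the ends of the two molecules: C8 takes C5 in the new bond C8-C5, and O3 takes C1 in the new bond O3-C1. C8-N4 goes from a triple bond to a ring bond, written as a double bond in the drawing with alternating bonds, and C5-C1 likewise. N4-O3 remains a bond in the ring. Nothing leaves: every atom of both molecules is present in the product. New in the product is a five-membered ring of C8, N4, O3, C1 and C5, with no formal charges, in which C8 bears the acetyl group, C1 the pyridine ring and C5 its hydrogen.

The geometries come from B3LYP-D3(BJ)/def2-SVP; the barriers, electronic energies in the gas phase, count from the separated molecules. From B3LYP-D3(BJ)/def2-SVP to B3LYP-D3(BJ)/def2-TZVP this step's barrier goes from 4.4 kcal/mol to 6.7 kcal/mol: by +2.3 kcal/mol. For that change the class's median is +2.8 kcal/mol over 107 steps computed alike; eight of ten lie between +2.2 kcal/mol and +3.7 kcal/mol; this step lies inside that span. Add the class's median to a barrier at B3LYP-D3(BJ)/def2-SVP: in eight of ten or more of these steps the sum lay within 0.9 kcal/mol of the barrier at B3LYP-D3(BJ)/def2-TZVP; on a next step of the class allow for as much. Tried on this step: 7.2 kcal/mol expected, 6.7 kcal/mol found at B3LYP-D3(BJ)/def2-TZVP: off by 0.5 kcal/mol, inside the allowance.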